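Problem. A propargyl-type ether rearranges to an allenyl ether: `[H]/N=C/[O:9][CH2:7][C:8]#[CH:4]>>[H]/N=C/[O:9][CH:4]=[C:8]=[CH2:7]`. How high is the barrier, and how long are the forming bond O9-C4 and the breaking bond O9-C7 at the transition state? On the convention for the answer: the level is ωB97X-D3/def2-TZVP in the gas phase and the energies are given in enthalpy, unless something else is named; a barrier is counted from the reactant as the data set optimised it. The energies at ωB97X-D3/def2-TZVP are those of the data set of Grambow, Pattanaik and Green; the set checked that the motion of the imaginary mode fits the bonds that change and reports no path followed down from the saddle point; bond orders, charges and any energy named at B3LYP-D3(BJ)/def2-SVP are ours, on the data set's geometries.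

Solution. Read the two drawings side by side. In the reactant, O9 is bonded to the methylene carbon C7, C7 is bonded to C8, and C8 carries a triple bond to the terminal carbon C4. In the product, O9 is bonded to C4, and C8 is the middle carbon of an allene with C4 on one side and C7 on the other. So O9-C7 breaks and O9-C4 forms. Within the carbon chain, C8-C4 drops to a double bond and C7-C8 rises to a double bond. No hydrogen changes its place, and the imidate part of the molecule is drawn the same on both sides.

What kind of transition state does this ask for? The oxygen has to hold on to both ends of a three-carbon chain, so O9, C7, C8 and C4 form a ring of four atoms.

How long are the two bonds to oxygen in that ring? For reference, the calculation gives O9-C7 at 1.43 Å in the reactant as the data set optimised it and O9-C4 at 1.37 Å in the product as the data set optimised it. At the saddle point it gives lengths of 1.75 Å for O9-C4 and 1.85 Å for O9-C7 at the transition state.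

How far has each of the two bonds come? A word on terms: by bond order is meant the Wiberg bond order in the IAO basis, by charge the IAO charge, at B3LYP-D3(BJ)/def2-SVP on the data set's geometries. The calculation finds O9-C4 with a bond order of 0.53 at the transition state and O9-C7 with a bond order of 0.48. In terms of shares, O9-C4 has made 52% of its change in bond order, and O9-C7 has made 49% of its change in bond order. On the position of the saddle point between the two sides: the saddle point is central.

Has the carbon chain changed as well? The calculation gives C8-C4 with a bond order of 2.14 at the transition state and C7-C8 with a bond order of 1.32.

How high is the climb to this four-membered ring? The calculation gives a barrier of 71.5 kcal/mol in enthalpy at ωB97X-D3/def2-TZVP in the gas phase (above the reactant as the data set optimised it).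

What is the balance between the alkyne and the allene? The calculation gives a reaction energy of 2.1 kcal/mol in enthalpy at ωB97X-D3/def2-TZVP in the gas phase (between the two sides as the data set optimised them). For the way back it gives a reverse barrier of 69.4 kcal/mol in enthalpy at ωB97X-D3/def2-TZVP in the gas phase (above the product as the data set optimised it).

The answer: a barrier of 71.5 kcal/mol in enthalpy at ωB97X-D3/def2-TZVP in the gas phase (above the reactant as the data set optimised it); O9-C4 at 1.75 Å and O9-C7 at 1.85 Å at the transition state.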